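What sits on the atoms that react? The reaction as drawn is `CO[C:1]1=[C:9](c2ncco2)[CH2:6][N:7]=[N:3][CH2:2]1>>CO[C:1]([C:9](c1ncco1)=[CH2:6])=[CH2:2].[N:7]#[N:3]`. The reactant `CO[C:1]1=[C:9](c2ncco2)[CH2:6][N:7]=[N:3][CH2:2]1` has a six-membered ring. C1 carries the methoxy group through its oxygen. C9 carries the oxazole ring, attached by the ring carbon that stands between that ring's oxygen and nitrogen. C1 and C9 share the ring double bond. Next to C1 stands C2, next to C9 stands C6, and each of these two carbons carries two hydrogens. C2 is bonded to N3, C6 is bonded to N7, and N3 and N7 share a double bond and carry no group at all.

As drawn, from left to right, this step is a retro-Diels-Alder loss of dinitrogen from a 3,6-dihydropyridazine to a diene.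

Which bonds have to change for that? C6-N7 and C2-N3 break. C6-C9 rises to a double bond. C1-C2 rises to a double bond. C9-C1 drops to a single bond. N3-N7 is a double bond in the ring and the triple bond of `N#N`. In `[CH2:2]=[C:1](OC)[C:9](=[CH2:6])c1ncco1` the methoxy group is still on C1 and the oxazole ring is still on C9, while C2 and C6 are now methylene ends. That much the drawings settle. They leave four things open: how high the climb is, where its top lies, how many stages the path has, and how the two carbon-nitrogen bonds go relative to each other.

What would one expect from the structures alone? The forecaster reasoned that a very stable diatomic and a conjugated diene should make the step strongly exothermic, and that the transition state should therefore come early. The forecaster argued that the oxygen lone pair of the methoxy group should feed into C2 during the stretching of C2-N3. It thought that the oxazole ring should do the same for C6 less effectively. It concluded that C2-N3 should change before C6-N7. It expected one concerted stage with no intermediate. The forecaster reasoned that the barrier should come mainly from breaking two carbon-nitrogen bonds, and that nitrogen triple bond formation and conjugation gain should repay part of it. It guessed a figure for the barrier from that balance.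

Each of these claims needs a number, and a number needs a convention. Barriers are counted from the minimum at the reactant end of the path; unless something else is named they are given in electronic energy, in the gas phase, at B3LYP-D3(BJ)/def2-SVP. Bond orders are Wiberg bond orders in the IAO basis.

What do the two carbon-nitrogen bonds look like on the way up? 24% into the stretch of the path in which the bonds change, the electronic energy at B3LYP-D3(BJ)/def2-SVP in the gas phase stands at 9.9 kcal/mol above the minimum at the reactant end of the path; C6-N7 is 1.64 Å long (bond order 0.77), C2-N3 is 1.91 Å long (0.60).

Where, then, is the top of the climb? The transition state lies at 30% of the stretch of the path in which the bonds change. The blind forecast that the transition state would be early holds: judged by how far the bond changes have come, the transition state is early.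

How high is that top? The calculation finds a barrier in electronic energy above the minimum at the reactant end of the path at B3LYP-D3(BJ)/def2-SVP in the gas phase that comes to 10.5 kcal/mol. A sceptic wants a second figure, and beside the first stands a barrier in electronic energy above the minimum at the reactant end of the path at ωB97M-V/def2-TZVP//B3LYP-D3(BJ)/def2-SVP in the gas phase that comes to 14.0 kcal/mol. On the height of the climb, the blind forecast of 30.0 kcal/mol for the barrier in electronic energy above the minimum at the reactant end of the path at B3LYP-D3(BJ)/def2-SVP in the gas phase lies 19.5 kcal/mol over the calculated value.

How many stages does the path have, and is there any resting place along it? The blind forecast that the path would run in one stage holds: the path runs in one stage.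

Do C2-N3 and C6-N7 change together, or one after the other? The forecast that C2-N3 would change before C6-N7 along the path has the numbers leaning in its favour: they put C2-N3 ahead, though not by enough on every measure for a firm call.

One more look at the same two bonds is worth taking. What is left of them at the far edge of the stretch? 100% into the stretch of the path in which the bonds change, the electronic energy at B3LYP-D3(BJ)/def2-SVP in the gas phase stands at 20.1 kcal/mol below the minimum at the reactant end of the path; C6-N7 is 2.49 Å long (bond order 0.05), C2-N3 is 2.60 Å long (0.05). Still, the point at 100% of that stretch is not the path's end: its energy stands 13.1 kcal/mol above the minimum at the product end of the path. The step as a whole carries a -33.2 kcal/mol reaction energy in electronic energy between the minima at the two ends of the path at B3LYP-D3(BJ)/def2-SVP in the gas phase. On the same geometries the more reliable ωB97M-V/def2-TZVP gives this step a reaction energy of -39.5 kcal/mol.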